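The forecaster pictured a very reactive, pre-organised diene meeting a weakly activated alkene in `C(/[CH:7]=[CH:1]/C(=O)N1CCCCC1)=C\C=C\c1cc(O)c(cc1)O.[CH:4]1C[CH:6]=[CH:8][CH:3]=1>>N1(C(=O)[C@H:1]2[C@H:7](/C=C/C=C/c3ccc(O)c(O)c3)[C@@H:6]3[CH:8]=[CH:3][C@H:4]2C3)CCCCC1`. The forecaster saw the structures, the changing bonds, the method and what was asked, and no number.

As drawn, the step is a Diels-Alder reaction.

Two bonds form, C7-C6 and C1-C4. C1 bears the amide carbonyl, and C7 bears the long chain that ends in the dihydroxyphenyl ring.

How high should the barrier be? The forecaster argued that the piperidine nitrogen would donate into the carbonyl and weaken the amide's pull on the alkene. It reasoned that reaction at this disubstituted alkene would sacrifice conjugation with the long chain. Both factors should raise the barrier. Against this, the forecaster expected the reactive diene and dispersion attraction to lower the energy of the transition state. The forecaster reasoned that no entropy penalty would enter a purely electronic energy, and that these factors should fix its figure.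

Which forming bond should be the shorter? The amide alone would favour earlier bonding at C7. The forecaster reasoned that bonding at C1 would let radical or cationic character at C7 spread along the chain toward the catechol ring. It judged that this stabilisation should outweigh the polarisation from the amide. It expected C1-C4 to come out slightly shorter than C7-C6.

Now the calculation. Energies and coordinates were computed with a neural network potential named OrbMol v2. The potential imitates ωB97M-V with def2-TZVPD. Geometries and energies both include a correction from a small network taught on similar steps at the potential's target DFT level. Numbers mean gas-phase electronic energy, measured from the separated molecules.

How high is the transition state? The reactants face a 15.0 kcal/mol barrier. The blind guess of 15.0 kcal/mol for the barrier proved right to the printed digit. The path was traced from a single initial conformer.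

And the product side? There the calculation shows an energy of reaction of -25.5 kcal/mol, between the separated, relaxed molecules of both sides.

How far have the bonds changed at the saddle point? Bond orders (Wiberg) and charges are from GFN2-xTB. The two forming bonds show a bond order of 0.32 for C7-C6 at the saddle point and a bond order of 0.33 for C1-C4. The alkene bond of the substrate carries a bond order of 1.40 for C1-C7. The two drawn double bonds of the diene ring have a bond order of 1.44 for C6-C8 and a bond order of 1.45 for C3-C4. The drawn single bond between them has a bond order of 1.41 for C8-C3.

What has happened to the charge? Between the partners, the substrate has taken up electron density at the transition state, and the cyclopentadiene has given up electron density at the saddle point.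

That leaves the lengths of the forming bonds. The product has a C7-C6 length of 1.57 Å at the end of the path and C1-C4 measuring 1.57 Å at the product end. The computed saddle point shows C7-C6 at 2.16 Å. The forecast of 2.27 Å for C7-C6 came out 0.11 Å too long. The other forming bond appears as C1-C4 measuring 2.21 Å at the saddle point. The forecast of 2.20 Å for C1-C4 proved 0.01 Å too short. The carbonyl group on the alkene lies away from the diene (exo), and the other approach is not told here.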